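`C[C:4](C)=[S+:9][O-:8].COC(=O)[C:7](OC(C)=O)=[CH2:1]>>COC(=O)[C@@:7]1(OC(C)=O)[O:8][S:9][C:4](C)(C)[CH2:1]1`

`C[C:4](C)=[S+:9][O-:8].CC[C:7](C(=O)OC)=[CH2:1]>>CC[C@:7]1(C(=O)OC)[O:8][S:9][C:4](C)(C)[CH2:1]1`

The pair shown is made of two reactions of a single class: each time, from left to right as drawn, a 1,3-dipolar cycloaddition of a sulfine (a thiocarbonyl oxide) to an alkene.

The two reactions differ in one group on C7: an acetoxy group in the acetoxy member, an ethyl group in the ethyl member. The left-hand side of each reaction holds two separate molecules. One, shared by both members, is a sulfine with two methyl groups on C4, a double bond from C4 to S9, and O8 attached to S9; it is drawn with a positive formal charge on S9 and a negative one on O8. The other is an alkene whose methylene end, C1, is doubly bonded to C7, and C7 also bears a methoxycarbonyl group and the varied group. The right-hand side of each reaction holds one uncharged molecule, a ring of five atoms running from C1 through C4, S9, O8 and C7 and closing back to C1. This ring has two bonds that the left-hand side lacks, C4-C1 and O8-C7. The bond C4-S9 drops to a single bond, as does C1-C7, and the formal charges on S9 and O8 are gone. The varied group stands directly on C7, an atom whose bonds change: on the left C7 is an alkene carbon, and on the right it is a ring carbon bonded to O8. The acetoxy member attaches its group to C7 through an oxygen atom, the ethyl member through a methylene carbon.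

A reaction energy is, for both members, the difference between the separate, relaxed molecules of the two sides, left-hand side subtracted from right-hand side; structures are not part of the comparison: reactants and products are those optimised at B3LYP-D3(BJ)/def2-SVP for both levels; gas phase and electronic energy are common to the four reaction energies; lower means more negative or less positive, and a lower member is named only where the two differ by more than 1.0 kcal/mol.

At B3LYP-D3(BJ)/def2-SVP, -41.1 kcal/mol is computed as the reaction energy of the acetoxy member, -38.2 kcal/mol as that of the ethyl member; the acetoxy member's reaction energy is the lower of the two, by 2.9 kcal/mol.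

At B3LYP-D3(BJ)/def2-TZVP the reaction energy of the acetoxy member is -22.6 kcal/mol and that of the ethyl member -20.3 kcal/mol: the acetoxy member is lower in reaction energy by 2.3 kcal/mol.

On paper, the ethyl member's reaction forwards and the acetoxy member's backwards add up to an exchange, whose energy is the ethyl member's reaction energy less the acetoxy member's.

As the level changes, the acetoxy member's reaction energy shifts by +18.5 kcal/mol, the ethyl member's by +17.9 kcal/mol; the difference was +2.9 kcal/mol and becomes +2.3 kcal/mol: a change of 0.6 kcal/mol.

From 378 reactions of this class 495 pairs were formed and counted: one reaction energy shifts by 18.3 kcal/mol and a pair's difference by 0.6 kcal/mol (median sizes); in eight pairs out of ten the difference changes by 1.5 kcal/mol at most; for the 384 pairs that can be ranked at B3LYP-D3(BJ)/def2-SVP, the ranking at B3LYP-D3(BJ)/def2-TZVP is the same in 339, reversed in 2 and too close to call in 43; this pair is one of the pairs counted for the class.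

If a further pair from the class is to be judged, the difference at B3LYP-D3(BJ)/def2-SVP is kept as the estimate at B3LYP-D3(BJ)/def2-TZVP, with 1.5 kcal/mol either way covering eight cases out of ten; the ranking is kept in 339 of 384 ranked pairs; single reaction energies are shifted at least twice as much, 18.3 kcal/mol against 0.6 kcal/mol in the median; what is measured is the change of level, not the error of either level.

Carried over unchanged, this pair's difference would be off by 0.6 kcal/mol, within the 1.5 kcal/mol allowed; and the acetoxy member keeps the lower reaction energy from B3LYP-D3(BJ)/def2-SVP to B3LYP-D3(BJ)/def2-TZVP.

How often such an estimate holds was counted on some computed cases of the class; for further cases it may hold less often.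

B3LYP-D3(BJ)/def2-TZVP puts the reaction energies too high: on the same geometries ωB97M-V/def2-TZVP gives -34.5 kcal/mol for the acetoxy member and -31.7 kcal/mol for the ethyl member.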